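The groups at the reacting atoms stand in the drawing `C[C@H:3]1[CH:5]=[C:2](C(F)F)[CH2:6][N:7]=[N:9]1>>C/[CH:3]=[CH:5]\[C:2](C(F)F)=[CH2:6].[N:7]#[N:9]`: C3 carries a methyl group and one hydrogen, and C6 is a methylene carbon with two hydrogens. C2, next to C6, carries the difluoromethyl group, and C5, next to C3, carries one hydrogen. As drawn, from left to right, this step is a retro-Diels-Alder loss of dinitrogen from a 3,6-dihydropyridazine to a diene. The reactant is a six-membered ring of C3, C5, C2, C6, N7 and N9, with one double bond between C5 and C2 and another between N7 and N9. Each nitrogen is bonded to one ring carbon: N9 to C3 and N7 to C6. The product side holds two separate molecules, an open-chain diene and dinitrogen. Two bonds break, C3-N9 and C6-N7, and no bond forms between atoms that are unbonded in the reactant. C3-C5 rises to a double bond, drawn with the Z arrangement of the methyl group and C2 across it. C2-C6 rises to a double bond, with C6 as the methylene end of the diene. C5-C2 drops to a single bond, which links the two double bonds of the diene. N7-N9 rises to a triple bond. C3, a stereocentre in the ring, is an alkene carbon in the diene. Each reaction energy is taken between the separate, relaxed molecules of the two sides; both levels are run on one set of geometries, from B3LYP-D3(BJ)/def2-SVP; the energies are electronic, in the gas phase. This step's reaction energy is -27.8 kcal/mol at B3LYP-D3(BJ)/def2-SVP and -31.6 kcal/mol at ωB97M-V/def2-TZVP, a shift of -3.8 kcal/mol. Over 345 counted steps of this class, the shift has a median of -5.0 kcal/mol, eight of ten from -6.5 kcal/mol to -3.4 kcal/mol; this step, one of those counted, lies inside that span. As to a further step of the class, take 5.0 kcal/mol off the value at B3LYP-D3(BJ)/def2-SVP, and the result estimates its reaction energy at ωB97M-V/def2-TZVP, give or take 1.6 kcal/mol, that span's farthest reach from its median; what the margin covers is the shift's spread among the counted steps, not the error of either level. On this step: -27.8 kcal/mol less 5.0 kcal/mol gives -32.8 kcal/mol, against -31.6 kcal/mol at ωB97M-V/def2-TZVP; the difference, 1.2 kcal/mol, is inside the margin.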